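`CC[CH2:4][O:1][N:3](O)[CH3:6]`

Ring of reacting atoms at the saddle point, six members: O1, N3, C6, H6, H4, C4, and back to O1. Every bond that changes lies on this ring.

The step as drawn is `CC[CH2:4][O:1][N:3](O)[CH3:6]>>CC[CH:4]=[O:1].O[N:3]=[CH2:6].[H][H]`. The reactant `CC[CH2:4][O:1][N:3]([CH3:6])O` carries a propoxy group on N3 through O1, a methyl group (C6) on N3, and a hydroxyl group on N3 that takes no part. Reading round the ring: N3-O1 breaks, C4-H4 breaks, C6-H6 breaks, and H4-H6 forms. That is three bonds that break and one that forms. The two remaining ring bonds pick up what is set free: C4-O1 rises to a double bond and C6-N3 rises to a double bond. Three fragments leave: the aldehyde `CCC=O`, the oxime `C=NO` and dihydrogen `[H][H]`.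

Note to self on how the numbers hang together. The saddle point and the minima on both sides were optimised at B3LYP-D3(BJ)/def2-SVP; each other level is a single point on those same geometries. Convention for what comes next: the level is B3LYP-D3(BJ)/def2-SVP in the gas phase and the energies are given in electronic energy, unless something else is named; a barrier is counted from the minimum at the reactant end of the path.

Questions to keep open while reading. How high is the barrier at the geometry's own level? What does each of the other levels make of the same saddle point? What does the dispersion term contribute?

Barriers, one functional after another. The geometry's own level has a 45.5 kcal/mol barrier in electronic energy above the minimum at the reactant end of the path at B3LYP-D3(BJ)/def2-SVP in the gas phase. With the dispersion term left out, the calculation finds a 45.9 kcal/mol barrier in electronic energy above the minimum at the reactant end of the path at B3LYP/def2-SVP//B3LYP-D3(BJ)/def2-SVP in the gas phase. The next single point comes out as a 58.3 kcal/mol barrier in electronic energy above the minimum at the reactant end of the path at M06-2X/def2-TZVP//B3LYP-D3(BJ)/def2-SVP in the gas phase. The remaining one yields a 55.8 kcal/mol barrier in electronic energy above the minimum at the reactant end of the path at ωB97M-V/def2-TZVP//B3LYP-D3(BJ)/def2-SVP in the gas phase.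

Reaction energies, same order. From reactant minimum to the three fragments there is a reaction energy of -5.5 kcal/mol in electronic energy between the minima at the two ends of the path at B3LYP-D3(BJ)/def2-SVP in the gas phase. Next comes a reaction energy of -6.8 kcal/mol in electronic energy between the minima at the two ends of the path at B3LYP/def2-SVP//B3LYP-D3(BJ)/def2-SVP in the gas phase. Then a reaction energy of -1.0 kcal/mol in electronic energy between the minima at the two ends of the path at M06-2X/def2-TZVP//B3LYP-D3(BJ)/def2-SVP in the gas phase. Then a reaction energy of -2.5 kcal/mol in electronic energy between the minima at the two ends of the path at ωB97M-V/def2-TZVP//B3LYP-D3(BJ)/def2-SVP in the gas phase.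

Now the shifts against the geometry's own level. On the dispersion term: at B3LYP-D3(BJ)/def2-SVP, in electronic energy, the D3(BJ) dispersion term moves the barrier, counted from the minimum at the reactant end of the path, by 0.4 kcal/mol, which counts as about the same. Set against B3LYP-D3(BJ)/def2-SVP, M06-2X/def2-TZVP//B3LYP-D3(BJ)/def2-SVP raises the barrier, counted from the minimum at the reactant end of the path, by 12.7 kcal/mol, both in electronic energy in the gas phase. Set against B3LYP-D3(BJ)/def2-SVP, ωB97M-V/def2-TZVP//B3LYP-D3(BJ)/def2-SVP raises the barrier, counted from the minimum at the reactant end of the path, by 10.3 kcal/mol, both in electronic energy in the gas phase.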